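`O=[C:9]=[C:1](Cl)Cl.CC[C:3]#[C:5]C(F)F`

C1-C5 and C9-C3 are the two bonds to be made in `O=[C:9]=[C:1](Cl)Cl.CC[C:3]#[C:5]C(F)F>>CC[C:3]1=[C:5](C(F)F)[C:1](Cl)(Cl)[C:9]1=O`. No bond is drawn as broken outright. C1-C9 drops to a single bond, and C3-C5, drawn triple on the left, stands double on the right. C1 keeps both chlorines, C5 keeps the difluoromethyl group, C3 keeps the ethyl group and C9 keeps its oxygen, and the four carbons close a four-membered ring. As drawn, from left to right, this step is a [2+2] cycloaddition of a ketene with an alkyne to a cyclobutenone.

A sceptic asks next what is still open. How high is the saddle point between these two ends? Before that, what does "high" mean: counted from where, and in which kind of energy? Does the number stay put when the kind of energy changes, and how far does it move at each change? Does the choice of reference state touch it?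

The terms have to be fixed next: unless something else is named, an energy here is an electronic energy at ωB97M-V/def2-TZVP on geometries from B3LYP-D3(BJ)/def2-SVP in the gas phase and a barrier is counted from the complex of the two partners. On those terms the calculation gives a 23.9 kcal/mol barrier above the complex of the two partners, in electronic energy at ωB97M-V/def2-TZVP//B3LYP-D3(BJ)/def2-SVP in the gas phase. That is the bare figure, and every further kind of energy has to be checked against it.

What happens once the zero-point energy is counted? Counting it brings a 23.4 kcal/mol barrier above the complex of the two partners, in electronic energy with zero-point energy at ωB97M-V/def2-TZVP//B3LYP-D3(BJ)/def2-SVP in the gas phase. Is that move worth attention on the level used for the geometries? The barrier, counted from the complex of the two partners, moves by 0.5 kcal/mol when electronic energy with zero-point energy takes the place of electronic energy at B3LYP-D3(BJ)/def2-SVP in the gas phase: the two values count as about the same.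

Enthalpy is the next thing to ask about, and here the saddle point comes with a 22.4 kcal/mol barrier above the complex of the two partners, in enthalpy at ωB97M-V/def2-TZVP//B3LYP-D3(BJ)/def2-SVP in the gas phase. Then comes free energy, where the computed value is a 27.3 kcal/mol barrier above the complex of the two partners, in free energy (harmonic, 1 atm) at ωB97M-V/def2-TZVP//B3LYP-D3(BJ)/def2-SVP in the gas phase. The low modes are a matter of choice too, so what does another treatment of them do? That treatment brings a 25.5 kcal/mol barrier above the complex of the two partners, in free energy (low modes after Grimme, 1 atm) at ωB97M-V/def2-TZVP//B3LYP-D3(BJ)/def2-SVP in the gas phase.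

One choice remains open. The standard state of a free energy is the reference at which every species is counted: a fixed molar concentration for dissolved species, a fixed pressure for gases. Does a change of reference touch this barrier? The two treatments then give a 27.3 kcal/mol barrier above the complex of the two partners, in free energy (harmonic, 1 M) at ωB97M-V/def2-TZVP//B3LYP-D3(BJ)/def2-SVP in the gas phase and a 25.5 kcal/mol barrier above the complex of the two partners, in free energy (low modes after Grimme, 1 M) at ωB97M-V/def2-TZVP//B3LYP-D3(BJ)/def2-SVP in the gas phase.

Where does the step lead? The geometry level reports a reaction energy of -52.5 kcal/mol between the minima at the two ends of the path, in electronic energy at B3LYP-D3(BJ)/def2-SVP in the gas phase. The path closes with a reaction energy of -51.3 kcal/mol between the minima at the two ends of the path, in electronic energy at ωB97M-V/def2-TZVP//B3LYP-D3(BJ)/def2-SVP in the gas phase.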